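The bonds to be made and broken are read off the labelled reaction `CC[C:9]#[N+:3][O-:7].CC[C:5](C)=[CH2:8]>>CC[C:9]1=[N:3][O:7][CH2:8][C@:5]1(C)CC`. The step drawn here, read from left to right, is a 1,3-dipolar cycloaddition of a nitrile oxide to an alkene.

On the left stand two separate molecules. The nitrile oxide `CC[C:9]#[N+:3][O-:7]` has an ethyl group on C9; C9 is triply bonded to N3, and N3, with a formal positive charge, is singly bonded to O7, with a formal negative charge. The alkene `CC[C:5](C)=[CH2:8]` has its double bond at C5-C8: C8 is a methylene end with two hydrogens, and C5 carries a methyl group and an ethyl group. On the right stands one neutral molecule, `CC[C:9]1=[N:3][O:7][CH2:8][C@:5]1(C)CC`, with a five-membered ring of C9, N3, O7, C8 and C5. Two bonds are new on this side: C9-C5 joins the carbon end of the nitrile oxide to the substituted alkene carbon, and O7-C8 joins the oxygen end of the nitrile oxide to the methylene end. C5-C8 drops to a single bond. C9-N3, triple on the left, is drawn double on the right. No bond breaks outright in the drawing. The formal charges on N3 and O7 are gone from the product. C5 is now a quaternary ring carbon and a stereocentre, drawn with one definite configuration.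

Both reaction energies are taken between the separate, relaxed molecules of the two sides, the reactant side's energy being taken off the product side's; energies, geometries and harmonic frequencies alike come from B3LYP-D3(BJ)/def2-SVP, gas phase; throughout this class two molecules become one. The electronic reaction energy of this step, -41.0 kcal/mol, becomes -37.0 kcal/mol with zero-point energy: the correction amounts to +4.0 kcal/mol. Joining two molecules into one turns part of their free motion into vibrations; each vibration holds zero-point energy even at absolute zero, and the product side carries more of that energy. Class aside, over 22,029 computed steps in which two molecules become one, none larger than 28 non-hydrogen atoms, the median of the corrections is +4.5 kcal/mol and four in five fall between +3.4 kcal/mol and +5.6 kcal/mol; without a class to go by, the estimate is the electronic reaction energy plus 4.5 kcal/mol, give or take 1.1 kcal/mol. That count is mostly of cycloadditions, though, and a whole class of any kind can lie outside its margin. Narrowed to this class (1,539 counted steps) the median correction is +3.8 kcal/mol and four in five fall between +3.0 kcal/mol and +4.6 kcal/mol; the step told here stands inside that range. On a further step of the class the estimate of the reaction energy with zero-point energy is its electronic reaction energy plus 3.8 kcal/mol, give or take 0.8 kcal/mol, that range's farthest reach from its median; the two margins come from how far the corrections scatter; the error of the level itself is in neither. This step by the coarser rule: -36.5 kcal/mol, against -37.0 kcal/mol from the calculation, a gap of 0.5 kcal/mol, inside that rule's margin of 1.1 kcal/mol. By the class's rule the estimate is -41.0 kcal/mol plus 3.8 kcal/mol, or -37.2 kcal/mol: a gap of 0.2 kcal/mol to the computed -37.0 kcal/mol, inside that rule's margin of 0.8 kcal/mol; here the class's rule comes nearer.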